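Student: how high is the barrier of this ring closure, and what do the other levels of theory give for the same saddle point?

Start with the molecule itself, `FC(F)(F)O/[CH:7]=[CH:1]/COC/[CH:8]=[CH:3]/[CH:5]=[CH2:4]`. One chain carries both reacting parts. At one end stands a diene, C8, C3, C5 and C4, whose outer end C4 is a plain methylene. At the other end stands an alkene, C7 and C1, and C7 bears a trifluoromethoxy group. Between C1 and C8 runs a tether of a methylene, an ether oxygen and another methylene. The two ends of the diene can reach the two ends of the alkene within the same molecule.

Now read the product, `FC(F)(F)O[C@H:7]1[CH2:4][CH:5]=[CH:3][C@H:8]2COC[C@@H:1]21`. C4-C7 forms and C8-C1 forms. C4-C5 drops to a single bond, C3-C8 drops to a single bond, and C7-C1 drops to a single bond. C5-C3 rises to a double bond. As drawn, the product holds a six-membered carbon ring and a five-membered ring with the oxygen in it, and the two rings share the bond C8-C1. The trifluoromethoxy group stays on C7, next to the ring junction at C1. The shape of the transition state is trans.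

For an energy we need a convention: unless something else is named, an energy here is an electronic energy at B3LYP-D3(BJ)/def2-SVP in the gas phase, and a barrier is counted from the reactant at its lowest located minimum. That is also the level at which the geometries were optimised; every other level is a single point on those structures.

How high is the climb from the open chain to the saddle point? The optimisation level yields a 27.7 kcal/mol barrier in electronic energy above the reactant at its lowest located minimum at B3LYP-D3(BJ)/def2-SVP in the gas phase. And where does the bicyclic product lie? The same treatment leads to a reaction energy of -34.4 kcal/mol in electronic energy between the separate, relaxed molecules of the two sides at B3LYP-D3(BJ)/def2-SVP in the gas phase.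

What remains of the barrier when the dispersion term is left out? The answer is a 35.0 kcal/mol barrier in electronic energy above the reactant at its lowest located minimum at B3LYP/def2-SVP//B3LYP-D3(BJ)/def2-SVP in the gas phase. Stated as a shift, at B3LYP-D3(BJ)/def2-SVP, in electronic energy, the D3(BJ) dispersion term lowers the barrier, counted from the reactant at its lowest located minimum, by 7.3 kcal/mol.

Next comes a different level with dispersion kept. Here the calculation finds a 27.6 kcal/mol barrier in electronic energy above the reactant at its lowest located minimum at PBE0-D3(BJ)/def2-TZVP//B3LYP-D3(BJ)/def2-SVP in the gas phase, and set against B3LYP-D3(BJ)/def2-SVP, PBE0-D3(BJ)/def2-TZVP//B3LYP-D3(BJ)/def2-SVP moves the barrier, counted from the reactant at its lowest located minimum, by 0.1 kcal/mol, which counts as about the same, both in electronic energy in the gas phase. For the product side it has a reaction energy of -40.2 kcal/mol in electronic energy between the separate, relaxed molecules of the two sides at PBE0-D3(BJ)/def2-TZVP//B3LYP-D3(BJ)/def2-SVP in the gas phase.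

One level is left. It puts the product at a reaction energy of -38.5 kcal/mol in electronic energy between the separate, relaxed molecules of the two sides at ωB97M-V/def2-TZVP//B3LYP-D3(BJ)/def2-SVP in the gas phase. For the saddle point it has a 32.4 kcal/mol barrier in electronic energy above the reactant at its lowest located minimum at ωB97M-V/def2-TZVP//B3LYP-D3(BJ)/def2-SVP in the gas phase. Set against B3LYP-D3(BJ)/def2-SVP, ωB97M-V/def2-TZVP//B3LYP-D3(BJ)/def2-SVP raises the barrier, counted from the reactant at its lowest located minimum, by 4.7 kcal/mol, both in electronic energy in the gas phase.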